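`CC/[C:3](C)=[S+:6]/[O-:5].COC(=O)[CH:2]=[CH2:7]>>CC[C@@:3]1(C)[S:6][O:5][C@@H:2](C(=O)OC)[CH2:7]1`

`COC/[C:3](C)=[S+:6]/[O-:5].COC(=O)[CH:2]=[CH2:7]>>COC[C@@:3]1(C)[S:6][O:5][C@@H:2](C(=O)OC)[CH2:7]1`

The two reactions shown share their class: either one, taken from left to right as drawn, is a 1,3-dipolar cycloaddition of a sulfine (a thiocarbonyl oxide) to an alkene.

Same in both reactions: the left-hand side holds the alkene partner, with a terminal methylene at C7 and the methyl ester group on C2, and a sulfine in which C3 carries a methyl group and is double-bonded to S6, with S6 bonded to O5, a formal plus on S6 and a formal minus on O5. The right-hand side is one molecule, with a five-membered ring running C3, S6, O5, C2, C7 and back to C3. The ring has two bonds that the left-hand side lacks: C3-C7 forms and O5-C2 forms. C3-S6 drops to a single bond, and C7-C2 drops to a single bond. The formal charges on S6 and O5 are absent on the right-hand side. The one group that changes is the other substituent on C3: the ethyl member has an ethyl group there, the methoxymethyl member a methoxymethyl group, whose ether oxygen stands one carbon away from C3. On both sides of each reaction, that group sits directly on C3, an atom whose bonds change.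

The four numbers rest on the structures optimised at B3LYP-D3(BJ)/def2-SVP, on which the harmonic frequencies are computed at the same level; reaction energies are ranked with their signs, the more negative being the lower, and not ranked at 1.0 kcal/mol or less apart; a reaction energy is, for both members, the difference between the separate, relaxed molecules of the two sides, left-hand side subtracted from right-hand side; the level B3LYP-D3(BJ)/def2-SVP and the gas phase are common to the four reaction energies; in the zero-point-corrected energy each molecule's electronic energy is raised by the zero-point energy of its harmonic vibrations.

The reaction energies in electronic energy are -36.6 kcal/mol (the ethyl member) and -38.8 kcal/mol (the methoxymethyl member); the methoxymethyl member's reaction energy is the lower of the two, by 2.2 kcal/mol.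

The ethyl member's reaction energy in the zero-point-corrected energy amounts to -32.1 kcal/mol, the methoxymethyl member's to -34.3 kcal/mol: the methoxymethyl member is lower in reaction energy by 2.2 kcal/mol.

The difference, the methoxymethyl member's reaction energy less the ethyl member's, is itself a reaction energy: that of a formal exchange, the methoxymethyl member's reaction run forwards and the ethyl member's run backwards.

From electronic energy to the zero-point-corrected energy, +4.5 kcal/mol is the shift of the ethyl member's reaction energy and +4.5 kcal/mol that of the methoxymethyl member's; the difference is -2.2 kcal/mol both times: unchanged to the tenth.

For this class the count runs over 480 pairs, which draw on 376 reactions: this change of the kind of energy shifts a reaction energy by 4.8 kcal/mol and the difference within a pair by 0.2 kcal/mol, median sizes; in eight pairs out of ten the difference changes by at most 0.4 kcal/mol; of 374 pairs with a lower member in electronic energy, that member is still the lower in the zero-point-corrected energy in 360, the other one in none, and the call is too close in 14; this pair is part of that count.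

If the pair is a new one of this class, estimate the difference in the zero-point-corrected energy by the one in electronic energy; eight times out of ten the two lie within 0.4 kcal/mol; in 360 of the 374 ranked pairs the lower member stays the same; the 0.2 kcal/mol of a difference compares with 4.8 kcal/mol for a reaction energy on its own: at least double; the counts compare one setting with the other and give no verdict on the harmonic treatment.

In this pair the difference is the same to the tenth at both settings, within the rule's 0.4 kcal/mol; the ranking is the same both times: the methoxymethyl member lies lower in electronic energy and in the zero-point-corrected energy.

How often such an estimate holds was counted on some computed cases of the class; for further cases it may hold less often.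

A basis as small as def2-SVP describes oxidised sulfur poorly. With the geometries unchanged, a better level, ωB97M-V/def2-TZVP, gives electronic reaction energies of -29.2 kcal/mol for the ethyl member and -31.3 kcal/mol for the methoxymethyl member.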